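The forecaster thought at once of a carboxyl group walking from carbon to nitrogen. Let us put the structures on the board and see where that thought goes. On the left we have `C/[N:8]=[C:9](\O)[CH2:6][C:5](=O)O`, on the right `C[N:8]([C:5](=O)O)[C:9](O)=[CH2:6]`. The carboxyl carbon C5 sits on the methylene carbon C6 in the reactant and on the nitrogen N8 in the product. C5-N8 forms and C6-C5 breaks. Between C6 and N8 stands C9, which carries a hydroxyl group, and the double bond drawn from C9 to nitrogen on the left is drawn from C9 to C6 on the right. The four atoms C5, C6, C9 and N8 close the ring in which all of this takes place.

From these drawings the forecaster reasoned that the nitrogen lone pair would attack C5 while the bond from C5 to the methylene carbon stretches. It reasoned that the electrons of the stretching bond would flow toward C9 and build the new double bond. The forecaster argued that the hydroxyl group on C9 should steady the negative charge gathering on C6. It thought that the oxygens of the carboxyl group could spread charge while C5 is tied to two partners. The forecaster judged that a migrating carbon in so cramped a ring would still be costly, and it expected the lone pair and the departing bond to compete for the same carbon. That reasoning is where its guess for the barrier came from.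

On the geometry, the forecaster assumed that reactant and product would lie close in stability, so it expected a saddle point roughly midway between them. It reasoned that the bond to nitrogen should be the shorter of the two at that point, since to the forecaster a bond from carbon to nitrogen would be shorter by nature than one between two carbons.

Now we turn to the calculation, and we begin with the geometry of the four-membered ring. The optimised saddle point has C5-N8 measuring 1.53 Å at the transition state. On that distance, the forecast of 1.85 Å for C5-N8 came out 0.32 Å too long. For scale we write next to it C5-N8 measuring 1.38 Å at the product end of the path. Then the departing bond: we start from C6-C5 measuring 1.51 Å at the reactant end of the path, and at the top of the path we find C6-C5 measuring 1.97 Å at the transition state. The forecast of 1.95 Å for C6-C5 came out 0.02 Å too short, which counts as a hit.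

How are these two bonds involved in the motion over the top? The saddle point carries a single imaginary frequency of 515i cm-1. Within that mode, of the stretching of the two forming and breaking bonds in the imaginary mode, C6-C5 makes up 92%.

Next we ask how far the bonds have come, and for that we need a convention: by bond order is meant the Wiberg bond order in the IAO basis, by charge the IAO charge, at B3LYP-D3(BJ)/def2-SVP. In the ring we read C5-N8 with a bond order of 0.77 at the transition state and C6-C5 with a bond order of 0.49. Expressed as progress, C5-N8 has made 68% of its change in bond order, and C6-C5 has made 49% of its change in bond order. Across the pair, the two forming and breaking bonds have made 58% of their change in bond order on average. As to where the saddle point lies along the path, the blind forecast that the transition state would be central holds: the transition state is central.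

That leaves the height. Before we write an energy on the board we fix the bookkeeping: barriers are counted from the minimum at the reactant end of the path; unless something else is named they are given in electronic energy, in the gas phase, at ωB97M-V/def2-TZVP//B3LYP-D3(BJ)/def2-SVP. The two ends of the path are separated by a 2.7 kcal/mol reaction energy in electronic energy between the minima at the two ends of the path at ωB97M-V/def2-TZVP//B3LYP-D3(BJ)/def2-SVP in the gas phase. For the climb to the four-membered ring the calculation gives a barrier of 47.4 kcal/mol in electronic energy above the minimum at the reactant end of the path at ωB97M-V/def2-TZVP//B3LYP-D3(BJ)/def2-SVP in the gas phase. Against this number, the blind forecast of 39.0 kcal/mol for the barrier in electronic energy above the minimum at the reactant end of the path at ωB97M-V/def2-TZVP//B3LYP-D3(BJ)/def2-SVP in the gas phase came out 8.4 kcal/mol too low.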